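One group separates the two reactions, the propyl member `C/[N+:6]([CH2-:8])=[CH:4]/C.CCCC[C:2]#[CH:1]>>CCCC[C:2]1=[CH:1][C@@H:4](C)[N:6](C)[CH2:8]1` and the ethoxycarbonyl member `C/[N+:6]([CH2-:8])=[CH:4]/C.CCOC(=O)C[C:2]#[CH:1]>>CCOC(=O)C[C:2]1=[CH:1][C@@H:4](C)[N:6](C)[CH2:8]1`: the methylene carbon attached to C2 bears a propyl group in one and an ethoxycarbonyl group in the other. The partner `[CH2-:8]/[N+:6](C)=[CH:4]\C` is common to both. Two bonds form in each reaction, C4-C1 and C8-C2, and each product holds a new ring. The varied group stands on no atom that gains a bond; the methylene carbon alone separates it from C2. What does this change do to the barrier? Does it reach the bond forming at C2, and does it reach C4-C1 at the other end of the alkyne? Where does each reaction end?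

Energies are given in electronic energy at ωB97M-V/def2-TZVP//B3LYP-D3(BJ)/def2-SVP in the gas phase and a barrier is counted from the separated molecules, unless something else is named. In the calculation, going from the ethoxycarbonyl member to the propyl member raises the barrier in electronic energy above the separated molecules at ωB97M-V/def2-TZVP//B3LYP-D3(BJ)/def2-SVP in the gas phase by 3.1 kcal/mol, from -0.2 kcal/mol to 2.9 kcal/mol.

What do the two transition states look like? Charges are IAO charges and bond orders are Wiberg bond orders in the IAO basis, at B3LYP-D3(BJ)/def2-SVP. C8-C2 closes at the atom that holds the methylene carbon, and it is the bond to look at now. In the optimised structures, C8-C2 at the transition state of the ethoxycarbonyl member, 2.52 Å, is longer than that bond at the transition state of the propyl member, 2.48 Å. How do the two new bonds compare within each reaction? C4-C1 at the transition state of the ethoxycarbonyl member, 2.46 Å, is shorter than C8-C2, 2.52 Å, and at the transition state of the ethoxycarbonyl member, C4-C1 and C8-C2 are about equally far along. C4-C1 at the transition state of the propyl member, 2.48 Å, and C8-C2, 2.48 Å, are about the same, and C8-C2 and C4-C1 are about equally far along at the transition state of the propyl member. Across the pair, the two members are about the same in the C4-C1 distance, the charge on C4, the charge on C8 and the charge on C2, all at the transition state. On the alkyne terminus, the calculation places a charge of -0.27 e on C1 at the transition state of the ethoxycarbonyl member and a charge of -0.29 e on C1 at the transition state of the propyl member. As for the position on the path, the transition state is early in both members.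

Where do the reactions end? The reaction energy in electronic energy between the separate, relaxed molecules of the two sides at ωB97M-V/def2-TZVP//B3LYP-D3(BJ)/def2-SVP in the gas phase for the ethoxycarbonyl member, -87.1 kcal/mol, is lower than that for the propyl member, -84.6 kcal/mol. A last look returns to the barrier: the barrier in electronic energy above the separated molecules at B3LYP-D3(BJ)/def2-SVP in the gas phase for the propyl member, 0.3 kcal/mol, is higher than that for the ethoxycarbonyl member, -3.1 kcal/mol.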